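The reaction as drawn is `CC(=O)[C:3]#[N+:7][N-:1]C.C[C:2]#[C:9]C(F)(F)F>>CC(=O)[c:3]1[n:7][n:1](C)[c:2](C)[c:9]1C(F)(F)F`. In `C[N-:1][N+:7]#[C:3]C(C)=O`, an acetyl group sits on C3 and a methyl group on N1. N7 stands between these two atoms, with the positive formal charge on N7 and the negative one on N1. C3-N7 is drawn as a triple bond. In `C[C:2]#[C:9]C(F)(F)F`, a methyl group sits on C2 and a trifluoromethyl group on C9, and these two carbons share a triple bond as well.

Two bonds form, C3-C9 and N1-C2. The new bond C3-C9 links the carbon with the acetyl group to the carbon with the trifluoromethyl group, and the new bond N1-C2 links two atoms that each bear a methyl group. The product `CC(=O)[c:3]1[n:7][n:1](C)[c:2](C)[c:9]1C(F)(F)F` is a five-membered ring of C3, N7, N1, C2 and C9.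

The step drawn here, read from left to right, is a 1,3-dipolar cycloaddition of a nitrile imine to an alkyne.

How high does the saddle point of this step lie above the two separate molecules, and how far does that number differ from level to level? The saddle point and the minima on both sides were optimised at B3LYP-D3(BJ)/def2-SVP, and every other level that comes up is a single point on those geometries. What follows is electronic energy at B3LYP-D3(BJ)/def2-SVP in the gas phase, with each barrier counted from the separated molecules, wherever nothing else is named. For the optimised saddle point, the calculation arrives at a barrier that comes to 2.9 kcal/mol above the separated molecules, in electronic energy at B3LYP-D3(BJ)/def2-SVP in the gas phase.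

What do the single points give? The first of them comes out as a barrier that comes to 3.0 kcal/mol above the separated molecules, in electronic energy at PBE0-D3(BJ)/def2-SVP//B3LYP-D3(BJ)/def2-SVP in the gas phase. The same name with the second basis set carries a barrier that comes to 6.7 kcal/mol above the separated molecules, in electronic energy at PBE0-D3(BJ)/def2-TZVP//B3LYP-D3(BJ)/def2-SVP in the gas phase. A second functional, on the first basis set, has a barrier that comes to 5.7 kcal/mol above the separated molecules, in electronic energy at ωB97X-D/def2-SVP//B3LYP-D3(BJ)/def2-SVP in the gas phase. On the second basis set, the step has a barrier that comes to 9.7 kcal/mol above the separated molecules, in electronic energy at ωB97X-D/def2-TZVP//B3LYP-D3(BJ)/def2-SVP in the gas phase. The remaining level yields a barrier that comes to 9.0 kcal/mol above the separated molecules, in electronic energy at M06-2X/def2-TZVP//B3LYP-D3(BJ)/def2-SVP in the gas phase.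

And what does the whole step come to, from the separate molecules to the ring? The geometry's own level yields a -114.3 kcal/mol reaction energy between the separate, relaxed molecules of the two sides, in electronic energy at B3LYP-D3(BJ)/def2-SVP in the gas phase. The next pair of levels has a -124.8 kcal/mol reaction energy between the separate, relaxed molecules of the two sides, in electronic energy at PBE0-D3(BJ)/def2-SVP//B3LYP-D3(BJ)/def2-SVP in the gas phase and a -115.5 kcal/mol reaction energy between the separate, relaxed molecules of the two sides, in electronic energy at PBE0-D3(BJ)/def2-TZVP//B3LYP-D3(BJ)/def2-SVP in the gas phase. The pair after that has a -123.8 kcal/mol reaction energy between the separate, relaxed molecules of the two sides, in electronic energy at ωB97X-D/def2-SVP//B3LYP-D3(BJ)/def2-SVP in the gas phase and a -113.2 kcal/mol reaction energy between the separate, relaxed molecules of the two sides, in electronic energy at ωB97X-D/def2-TZVP//B3LYP-D3(BJ)/def2-SVP in the gas phase. The remaining level comes to a -112.2 kcal/mol reaction energy between the separate, relaxed molecules of the two sides, in electronic energy at M06-2X/def2-TZVP//B3LYP-D3(BJ)/def2-SVP in the gas phase.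

How large is each shift in the barrier, measured against the level of the geometry and taken in the same order? For the first single point, going from B3LYP-D3(BJ)/def2-SVP to PBE0-D3(BJ)/def2-SVP//B3LYP-D3(BJ)/def2-SVP, in electronic energy in the gas phase, moves the barrier, counted from the separated molecules, by 0.1 kcal/mol: the two values count as about the same. For the second, going from B3LYP-D3(BJ)/def2-SVP to PBE0-D3(BJ)/def2-TZVP//B3LYP-D3(BJ)/def2-SVP, in electronic energy in the gas phase, raises the barrier, counted from the separated molecules, by 3.8 kcal/mol. For the third, going from B3LYP-D3(BJ)/def2-SVP to ωB97X-D/def2-SVP//B3LYP-D3(BJ)/def2-SVP, in electronic energy in the gas phase, raises the barrier, counted from the separated molecules, by 2.8 kcal/mol. For the fourth, going from B3LYP-D3(BJ)/def2-SVP to ωB97X-D/def2-TZVP//B3LYP-D3(BJ)/def2-SVP, in electronic energy in the gas phase, raises the barrier, counted from the separated molecules, by 6.8 kcal/mol. And for the fifth, going from B3LYP-D3(BJ)/def2-SVP to M06-2X/def2-TZVP//B3LYP-D3(BJ)/def2-SVP, in electronic energy in the gas phase, raises the barrier, counted from the separated molecules, by 6.1 kcal/mol.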